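Start with the drawing, `COC(=O)[c:4]1[n:7][n:11][cH:2][n:10][n:1]1.COC[C:5]#[CH:9]>>COC[C:5]1=[CH:9][C@@H:2]2[N:11]=[N:7][C@@:4]1(C(=O)OC)[N:1]=[N:10]2`, and ask which groups sit on or next to the reacting atoms. On the left you have two molecules. One of them, `COC(=O)[c:4]1[n:7][n:11][cH:2][n:10][n:1]1`, is a six-membered ring of four nitrogens and two carbons. C4 carries the methyl ester group and has N1 and N7 as ring neighbours; C2, the other ring carbon, carries a hydrogen and has N10 and N11 as ring neighbours. The other molecule, `[CH:9]#[C:5]COC`, is a terminal alkyne: C9 carries a hydrogen, and C5 carries the methoxymethyl group. As drawn, from left to right, this step is a Diels-Alder reaction of an azine with an alkyne.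

What do you find on the right? The product, `COC[C:5]1=[CH:9][C@H:2]2[N:10]=[N:1][C@:4]1(C(=O)OC)[N:7]=[N:11]2`, is one bicyclic molecule, and every atom of both molecules on the left is in it. Which bonds are new? There are two. C4, the ring carbon with the ester group, is bonded to C5, the alkyne carbon with the methoxymethyl group, in the new bond C4-C5. C2, the ring carbon with the hydrogen, is bonded to C9, the alkyne carbon with the hydrogen, in the new bond C2-C9. Which bonds are gone? As drawn, none is gone; the other changes are changes of order. C5-C9 drops to a double bond. C4-N1, C4-N7, N10-C2 and N11-C2 each drop to a single bond, and N1-N10 and N7-N11 each rise to a double bond. C2 and C4 are the two bridgeheads of the product, joined by three bridges of two atoms each: N1 and N10, N7 and N11, C5 and C9.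

The geometries come from B3LYP-D3(BJ)/def2-SVP and stay the same at both levels; electronic energies in the gas phase are used throughout; reaction energies are differences between the separate, relaxed molecules of the two sides. The reaction energy of this step is -42.7 kcal/mol at M06-2X/def2-TZVP, -45.7 kcal/mol at ωB97M-V/def2-TZVP; the shift is -3.0 kcal/mol. Over 182 counted steps of this class, the median shift is -3.1 kcal/mol and eight of ten fall between -4.0 kcal/mol and -2.2 kcal/mol; this step, one of those counted, lies inside that span. For a further step of this class, the class's rule gives that step's reaction energy at ωB97M-V/def2-TZVP as the one at M06-2X/def2-TZVP less 3.1 kcal/mol, with a margin of 0.9 kcal/mol, that span's farthest reach from its median; what the margin covers is the shift's spread among the counted steps, not the error of either level. For this step the rule yields -42.7 kcal/mol less 3.1 kcal/mol, that is -45.8 kcal/mol, where ωB97M-V/def2-TZVP gives -45.7 kcal/mol; the difference, 0.1 kcal/mol, is inside the margin; if the 3.1 kcal/mol is left out, the gap comes to 3.0 kcal/mol.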